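The drawing, read group by group: `C(NCCC[N:8]1[C@H]2CCCC[C@H]2CC[C@H]1C)(=O)c1c(O)ccc(c1)C.[CH3:7][Br:1]>>Cc1ccc(O)c(C(=O)NCCC[N@@+:8]2([CH3:7])[C@H](C)CC[C@@H]3CCCC[C@@H]32)c1.[Br-:1]`. N8 carries three carbons: the end of the propyl chain that runs to the amide, a ring carbon bearing a methyl group, and a ring-fusion carbon. It has no hydrogen. The ring system around it, taken as drawn, is two fused six-membered rings. C7 is the carbon of bromomethane, with three hydrogens and Br1. On the right, N8 bears C7 as a fourth carbon and a formal plus charge, and Br1 stands alone as bromide. So N8-C7 forms and C7-Br1 breaks.

How high is the saddle point between these two sides? And which number deserves the name barrier, when one saddle point can be quoted in several ways?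

In kind, the step is an SN2 attack on an alkyl halide by a tertiary amine.

For these notes, counting starts at the separated molecules, in gas-phase electronic energy, if nothing else is said. Both energies and geometries stem from the neural network potential OrbMol v2.

The saddle point of this step comes with a 25.6 kcal/mol barrier, in electronic energy, above the separated molecules. The barrier rests on a single starting conformer.

Now the kind of energy. Low modes after Grimme means that each vibration's entropy lies between that of a harmonic oscillator and that of a free rotor, the softer the vibration the closer to the rotor, while zero-point energy and enthalpy stay harmonic. Going over to that free energy, the same saddle point stands at a 40.8 kcal/mol barrier, in free energy (Grimme's treatment of low modes, at 298 K and 1 atm), above the separated molecules. Put as a shift, the barrier from the separate molecules goes up by 15.2 kcal/mol when free energy takes the place of electronic energy.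

Next question: counted from where? Two partners can stand apart, or they can stand in contact as one pair, and that gives a second zero. With the partners in contact, the computation shows a 32.6 kcal/mol barrier, in electronic energy, above the partners' complex. Between the two zeros, from the partners' complex the electronic barrier is 7.0 kcal/mol higher than from the isolated molecules. Back in free energy, the saddle point sits at a 35.5 kcal/mol barrier, in free energy, above the complex of both partners. The potential imitates ωB97M-V in def2-TZVPD.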